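`C[C@@H:3]([CH2:7][O:5]O)[CH2:6]N`

Start with the bonds, all of you. Two bonds have to be made, C7-C6 and C3-O5, and two have to be broken, C3-C6 and C7-O5. Here is the reaction as drawn: `C[C@@H:3]([CH2:7][O:5]O)[CH2:6]N>>C[C@@H:3]([O:5]O)[CH2:7][CH2:6]N`. Now read the two sides slowly. In the reactant, `C[C@H:3]([CH2:6]N)[CH2:7][O:5]O`, C3 carries a methyl group and two methylene carbons. One of those, C6, bears the amino group. The other, C7, bears O5, and O5 is the inner oxygen of a hydroperoxy group. In the product, `C[C@H:3]([CH2:7][CH2:6]N)[O:5]O`, C3 still carries its methyl group, and O5 is now bonded to C3. C6 is bonded to C7, so you have a chain running from C3 through C7 and C6 to the nitrogen. Put it in one line: C6 and O5 have traded places between C3 and C7. At the transition state the reacting atoms C3, C6, C7 and O5 form a ring of four atoms.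

Now walk along the path with me. Energies are given in electronic energy at B3LYP-D3(BJ)/def2-SVP in the gas phase, unless something else is named, and a barrier is counted from the minimum at the reactant end of the path. You also need one word on the bonds: the bond orders are of Wiberg's kind, in the IAO basis. Keep your eye on the two bonds that break, C3-C6 and C7-O5, and on the two that form, C7-C6 and C3-O5. In the calculation, 24% into the stretch of the path in which the bonds change, the electronic energy at B3LYP-D3(BJ)/def2-SVP in the gas phase stands at 69.0 kcal/mol above the minimum at the reactant end of the path; C7-C6 is 2.36 Å long (bond order 0.09), C3-O5 is 2.43 Å long (0.04), C3-C6 is 2.08 Å long (0.66), C7-O5 is 1.86 Å long (0.65).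

Where does the transition state lie? The transition state lies at 46% of the stretch of the path in which the bonds change. And how far have the bonds come there? Judged by how far the bond changes have come at the transition state, 51% on average (under 40% early, over 60% late), the transition state is central; the per cent of the stretch says where it lies on the way, which is another measure. How high is that saddle point? The calculation gives a barrier of 92.6 kcal/mol in electronic energy above the minimum at the reactant end of the path at B3LYP-D3(BJ)/def2-SVP in the gas phase. Right beside it stands a barrier of 97.9 kcal/mol in electronic energy above the minimum at the reactant end of the path at ωB97M-V/def2-TZVP//B3LYP-D3(BJ)/def2-SVP in the gas phase. As for the shape of the profile, the path has a single stage.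

Do the four bonds change together, or one after the other? Along the path C7-O5 changes before C7-C6, and along the path C7-O5 changes before C3-O5. What about the two bonds at C3, the one that breaks and the one that forms? Along the path C3-O5 lags behind C3-C6. Where do C7-O5 and C7-C6 pass their midpoints? C7-O5 reaches half of its change at 34% of the stretch of the path in which the bonds change, and C7-C6 reaches half of its change at 53% of that stretch. And at which points do C3-C6 and C3-O5 pass theirs? C3-C6 reaches half of its change at 35% of that stretch, and C3-O5 reaches half of its change at 65% of that stretch.

Take the four bonds once more: C7-C6, C3-O5, C3-C6 and C7-O5. 97% into the stretch of the path in which the bonds change, the electronic energy at B3LYP-D3(BJ)/def2-SVP in the gas phase stands at 28.7 kcal/mol above the minimum at the reactant end of the path; C7-C6 is 1.57 Å long (bond order 0.96), C3-O5 is 1.85 Å long (0.75), C3-C6 is 2.51 Å long (0.01), C7-O5 is 2.46 Å long (0.01). At 97% of that stretch the path is not yet at its end: the energy there lies 31.5 kcal/mol above the minimum at the product end of the path. For the whole step, the calculation gives a reaction energy of -2.8 kcal/mol in electronic energy between the minima at the two ends of the path at B3LYP-D3(BJ)/def2-SVP in the gas phase.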